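Student: What can I read off this step from its structures, and what margin do I keep on a further step of its kind?

Tutor: Start with the groups at the reacting atoms in `Cl/[CH:6]=[CH:8]/[CH:1]=[CH2:2].N#C[C:5]#[C:4]C#N>>N#C[C:5]1=[C:4](C#N)[C@H:6](Cl)[CH:8]=[CH:1][CH2:2]1`. A chlorine sits on C6, C2 is a methylene end, and a cyano group sits on each of C4 and C5.

The step drawn here, read from left to right, is a Diels-Alder reaction with an alkyne as the dienophile.

The diene is `[CH2:2]=[CH:1]/[CH:8]=[CH:6]/Cl`, a chain of four carbons in the order C6, C8, C1, C2, with double bonds at C8-C6 and C2-C1 joined through the single bond C1-C8. The alkyne is `N#C[C:5]#[C:4]C#N`, whose triple bond is C5-C4. The product is `N#C[C:5]1=[C:4](C#N)[C@H:6](Cl)[CH:8]=[CH:1][CH2:2]1`, one molecule with a ring of six carbons. Two bonds are new, C2-C5 and C6-C4, and they close that ring. No pair of bonded atoms comes apart. C8-C6 drops to a single bond, and C2-C1 drops to a single bond. C1-C8 rises to a double bond. C5-C4 is a double bond on the product side, and the triple bond of the alkyne is gone. C6 is now a ring carbon bonded to chlorine, hydrogen, C8 and C4, and the drawing marks it as a stereocentre. C2 stands between C1 and C5 as a ring methylene group.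

One set of geometries, optimised at B3LYP-D3(BJ)/def2-SVP, serves both levels; the comparison is of electronic energies in the gas phase; reaction energies are differences between the separate, relaxed molecules of the two sides. At B3LYP/def2-SVP this step's reaction energy is -55.9 kcal/mol; at B3LYP-D3(BJ)/def2-SVP it is -64.8 kcal/mol; the shift is -8.9 kcal/mol. Over 121 counted steps of this class, the median shift is -8.6 kcal/mol and eight of ten fall between -10.8 kcal/mol and -6.9 kcal/mol; this step, one of those counted, lies inside that span. With a further step of this class in hand, the estimate of the reaction energy at B3LYP-D3(BJ)/def2-SVP is the value at B3LYP/def2-SVP less 8.6 kcal/mol, with a margin of 2.2 kcal/mol, that span's farthest reach from its median; that margin is on the change of level alone. Worked on this step, -55.9 kcal/mol less 8.6 kcal/mol makes -64.5 kcal/mol, where B3LYP-D3(BJ)/def2-SVP gives -64.8 kcal/mol; the difference, 0.3 kcal/mol, is inside the margin.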